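`C[C:5](/[CH:4]=[N:9]/c1ccc(-c2ccoc2)cc1)=[N+:3]=[N-:2]`

Which bonds have to be made and which broken, N9-N2 among them, in `C[C:5](/[CH:4]=[N:9]/c1ccc(-c2ccoc2)cc1)=[N+:3]=[N-:2]>>C[c:5]1[cH:4][n:9](-c2ccc(-c3ccoc3)cc2)[n:2][n:3]1`?

As drawn, from left to right, this step is a ring closure of an alpha-diazoimine to a 1,2,3-triazole.

What is the molecule on the left? It is an open chain with no ring at its reacting end. C5 carries a methyl group, C4 and the diazo group. Within that group, N3 is the inner nitrogen, bound to C5 and bearing a formal positive charge, and N2 is the terminal nitrogen, bearing a formal negative charge. C4 carries one hydrogen and a double bond to the imine nitrogen N9.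

What hangs on N9? An aryl group: a benzene ring joined to N9 at one carbon, with a furan ring on the para carbon. The furan ring is attached through a carbon two bonds away from its oxygen.

What stands on the right? A neutral triazole: a five-membered ring of C5, C4, N9, N2 and N3, with its three nitrogens in a row. The formal charges of the diazo group have no counterpart here. N9 is now a ring nitrogen bearing the aryl group.

Which bonds change? N9-N2 is the one new bond, and it closes the ring by joining the terminal nitrogen to the imine nitrogen. The drawing shows no bond broken outright, and no atom leaves. In a Kekulé form of the triazole, C4-C5 rises to a double bond, and N9-C4 and C5-N3 each drop to a single bond.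

By reaction energy is meant the difference between the minima at the two ends of the path; the energies are electronic, in the gas phase; both levels are run on one set of geometries, from B3LYP-D3(BJ)/def2-SVP.

This step's reaction energy is -20.1 kcal/mol at B3LYP/def2-SVP and -21.0 kcal/mol at B3LYP-D3(BJ)/def2-SVP: the reaction energy shifts by -0.9 kcal/mol.

Over 38 counted steps of this class, the shift has its median at -0.9 kcal/mol; -1.2 kcal/mol to -0.9 kcal/mol holds eight of ten; this step is among those counted and lies at the upper end of that span.

Given a further step of the class, the class's rule gives that step's reaction energy at B3LYP-D3(BJ)/def2-SVP as the one at B3LYP/def2-SVP less 0.9 kcal/mol, allowing 0.3 kcal/mol, that span's farthest reach from its median; the margin is on the shift between the two levels alone, not on how accurate either level is.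

Worked on this step, -20.1 kcal/mol less 0.9 kcal/mol makes -21.0 kcal/mol: the value at B3LYP-D3(BJ)/def2-SVP, to the tenth.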